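Let us start at the board with what the forecaster had in front of it: the structures, the two bonds that change, and the question. It had no number of the calculation. Here is the step: `n1c(n(c2c1c(c([c:6](c2)[Cl:4])Cl)C(N(C)C)=O)CC1CCN(c2ccccc2)CC1)NC(C)C.c1cc[n-:8]c1>>C1CC(Cn2c(nc3c(C(=O)N(C)C)c([c:6](cc23)-[n:8]2cccc2)Cl)NC(C)C)CCN1c1ccccc1.[Cl-:4]`. What happens here is an attack by an anion at an aromatic carbon that carries a halogen. In the drawing, C6 carries Cl4 and N8 carries the formal negative charge of the pyrrolide. C6-N8 forms and C6-Cl4 breaks.

We take up the forecaster's reasoning from those drawings. The forecaster judged the ring weakly activated. The forecaster reasoned that the amide group could not take up the incoming charge from its place meta to C6. The forecaster argued that the nitrogen para to C6 would be unfavourable for a negatively charged ring. The forecaster pictured one transition state with both the incoming and the outgoing bond partial. The forecaster thought pyrrolide a rather weak nucleophile with its charge spread over its ring. The forecaster expected the anion's contacts with hydrogens of the substrate to be partly given up on reaching C6. The forecaster concluded that these factors should raise the barrier. The forecaster judged chloride a good leaving group compared with pyrrolide and expected a fairly central transition state. C6-Cl4 should be clearly stretched at that transition state, and C6-N8 should be well formed but clearly longer than a finished bond.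

Now we leave the drawings and turn to the calculation. The neural network potential OrbMol v2 yielded both geometries and energies. Energies are gas-phase free energy (Grimme's treatment of low modes, 1 atm and 298 K), counted from the partners' complex, except where stated.

How high is the climb? The calculation arrives at a barrier of 25.0 kcal/mol. The blind guess of 29.0 kcal/mol for the barrier ended up 4.0 kcal/mol too high. For the step as a whole we have a reaction energy of -17.8 kcal/mol between the two end minima, with the products together as one complex. The barrier is that of a single initial conformer.

Now the bonds themselves, and how far each has changed at the transition state. Charges and Wiberg bond orders stem from GFN2-xTB. The saddle point carries a bond order of 0.49 for C6-N8 in the transition structure beside a bond order of 0.88 for C6-Cl4. On the two partners, the pyrrolide has given up charge at the saddle point, and the substrate has taken up charge at the transition state.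

Take the new bond. In the product, the calculation returns C6-N8 measuring 1.41 Å at the end of the path. The saddle point shows a C6-N8 separation of 1.86 Å in the transition state. The forecast of 1.85 Å for C6-N8 turned out 0.01 Å too short.

We turn to the bond that breaks. The reactant has a C6-Cl4 separation of 1.73 Å at the reactant end. At the saddle point, the optimised structure shows C6-Cl4 at 1.81 Å in the transition structure. The guess of 2.15 Å for C6-Cl4 came out 0.34 Å too long. The potential approximates ωB97M-V in def2-TZVPD. The energy of the saddle point was lowered by three tenths of a kcal/mol, a correction fitted to DFT on similar steps.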